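`COC(=O)[C@:1]12[C@@H](C)[C@H](OC)[C@H:7]([CH:8]=[CH:2]1)[O:4][C:6]2=O`

C1-C6 and C7-O4 are the two bonds to look for in this reaction: `COC(=O)[C@:1]12[C@@H](C)[C@H](OC)[C@H:7]([CH:8]=[CH:2]1)[O:4][C:6]2=O>>COC(=O)[C:1]1=[CH:2][CH:8]=[CH:7][C@@H](OC)[C@@H]1C.O=[C:6]=[O:4]`. As drawn, from left to right, this step is a retro-Diels-Alder loss of carbon dioxide from the bicyclic adduct of a 2-pyrone and an alkene. What do you have on the left? A bicycle: a carbon ring of six atoms, spanned by a lactone bridge of two atoms. That bridge runs from C1 through C6 and O4 to C7, and C6 also carries a carbonyl oxygen. And what do you have on the right? Two separate molecules: a carbon ring of six atoms with two double bonds, and carbon dioxide, built from C6, O4 and that carbonyl oxygen.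

Which bonds are gone? C1-C6 breaks, and C7-O4 breaks. Does a bond form between new partners? No, none does. What is new, then? C1-C2 rises to a double bond. C8-C7 rises to a double bond. O4-C6 rises to a double bond, the second of the two in carbon dioxide. C2-C8, the one double bond of the carbon ring on the left, drops to a single bond.

What sits at the reacting atoms? C1 carries a methyl ester group, and its other ring neighbour is a carbon bearing a methyl group. C7 carries one hydrogen, and its other ring neighbour is a carbon bearing a methoxy group. C2 and C8 carry one hydrogen each.

Electronic energies in the gas phase are used throughout; reaction energies are differences between the separate, relaxed molecules of the two sides; one set of geometries, optimised at B3LYP-D3(BJ)/def2-SVP, serves both levels. This step's reaction energy is -8.5 kcal/mol at M06-2X/def2-TZVP and -6.7 kcal/mol at ωB97M-V/def2-TZVP; the shift is +1.8 kcal/mol. Within the class, over 384 counted steps, shifts run from +1.4 kcal/mol to +2.4 kcal/mol in eight cases of ten, with a median of +1.8 kcal/mol; this step is among those counted and lies inside that span. As to a further step of the class, add 1.8 kcal/mol to the value at M06-2X/def2-TZVP, and the result estimates that step's reaction energy at ωB97M-V/def2-TZVP, usually to within 0.6 kcal/mol (how far that span reaches from its median); what the margin covers is the shift's spread among the counted steps, not the error of either level. On this step -8.5 kcal/mol plus 1.8 kcal/mol gives -6.7 kcal/mol, which is the value computed at ωB97M-V/def2-TZVP to the tenth.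

How often such an estimate holds was counted on some computed cases of the class; for further cases it may hold less often.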